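`COC(=O)O[C:5]1=[CH:9][C@H:7](c2ccccc2)[N:4]=[N:6][CH2:1]1`

What has to happen to C7-N4 and C1-N6, and which other bonds between the labelled atoms must change with them? Here is the step as drawn: `COC(=O)O[C:5]1=[CH:9][C@H:7](c2ccccc2)[N:4]=[N:6][CH2:1]1>>COC(=O)O[C:5](/[CH:9]=[CH:7]\c1ccccc1)=[CH2:1].[N:4]#[N:6]`. The step drawn here, read from left to right, is a retro-Diels-Alder loss of dinitrogen from a 3,6-dihydropyridazine to a diene.

Start with the reactant, `COC(=O)O[C:5]1=[CH:9][C@H:7](c2ccccc2)[N:4]=[N:6][CH2:1]1`. Walk round its ring with me: C1, C5, C9, C7, N4, N6 and back to C1, six atoms in all. C1 is a methylene carbon, bonded to N6 and to C5. C5 holds the ring's carbon-carbon double bond, to C9, and outside the ring it bears an oxygen that leads on to a methyl carbonate group. C9 carries one hydrogen. C7 is the ring's stereocentre: it bears one hydrogen and a phenyl group, and it is bonded to C9 and N4. Between N4 and N6 lies the ring's nitrogen-nitrogen double bond.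

What breaks? C7-N4 breaks and C1-N6 breaks: two bonds, the two that tie the nitrogen atoms to carbon. What becomes of the bonds that remain? C7-C9 rises to a double bond, C5-C1 rises to a double bond, and C9-C5 drops to a single bond. N6-N4 goes from the double bond of the ring to a triple bond. Does any pair of atoms end up bonded that was apart in the reactant? No: each bond that gains order joins two atoms already neighbours in the ring.

What do you get? You get dinitrogen, `N#N`, and the open-chain diene `COC(=O)O[C:5](/[CH:9]=[CH:7]\c1ccccc1)=[CH2:1]`, in which C1 is a terminal methylene carbon and the phenyl group on C7 is drawn cis to C5 across the new double bond.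

Gas phase, electronic energies, barriers from the reactant at its lowest located minimum; the geometries come from B3LYP-D3(BJ)/def2-SVP. This step's barrier is 9.9 kcal/mol at B3LYP-D3(BJ)/def2-SVP and 14.1 kcal/mol at ωB97M-V/def2-TZVP: it moves by +4.2 kcal/mol. Of its class 326 steps are computed alike: for them that move has a median of +3.3 kcal/mol, and eight of ten lie between +2.5 kcal/mol and +4.4 kcal/mol: this step lies inside that span. For a next step of this class computed alike: add the class's median to the barrier at B3LYP-D3(BJ)/def2-SVP and allow for 1.1 kcal/mol: so near the sum came to the barrier at ωB97M-V/def2-TZVP in eight of ten or more of these steps. Tried on this step: 13.2 kcal/mol expected, 14.1 kcal/mol found at ωB97M-V/def2-TZVP: off by 0.9 kcal/mol, inside the allowance.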